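I start with what is drawn. The reactant is `C[c:8]1[c:3](O)[c:7](=O)[nH][nH:1]1`, a ring of five atoms. C8 carries a methyl group and is bonded to N1 and to C3. C3 carries a hydroxyl group and sits between C8 and C7. C7 is the carbonyl carbon, and its other ring neighbour is the unlabelled nitrogen. That nitrogen is bonded to N1, and each nitrogen bears a hydrogen.

Now the products. I get `C[C:8]#[C:3]O` and `O=[C:7]1N[NH:1]1`. The alkyne keeps the methyl group on C8 and the hydroxyl group on C3. The other fragment is a ring of three atoms: C7, N1 and the unlabelled nitrogen, with the carbonyl oxygen still on C7.

I list the bonds. C7-C3 breaks. N1-C8 breaks. N1-C7 forms. That splits the five-membered ring into two molecules. At the saddle point the reacting atoms N1, C7, C3 and C8 form a ring of four atoms.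

The saddle point and the minima on both sides of it were optimised at B3LYP-D3(BJ)/def2-SVP. Every other level is a single point on those geometries. For the energies I fix the convention: energies are given in electronic energy at B3LYP-D3(BJ)/def2-SVP in the gas phase, unless something else is named, and a barrier is counted from the minimum at the reactant end of the path.

Two questions are open. How high is the barrier of this fragmentation? And how does the number move when I leave the geometry's own level?

I take the shifts before the barriers, beginning with the same level minus its dispersion term. Set against B3LYP-D3(BJ)/def2-SVP, B3LYP/def2-SVP//B3LYP-D3(BJ)/def2-SVP moves the barrier, counted from the minimum at the reactant end of the path, by 0.3 kcal/mol, which counts as about the same, both in electronic energy in the gas phase. Next I go to the second level and its triple-zeta basis. Set against B3LYP-D3(BJ)/def2-SVP, M06-2X/def2-TZVP//B3LYP-D3(BJ)/def2-SVP moves the barrier, counted from the minimum at the reactant end of the path, by 0.6 kcal/mol, which counts as about the same, both in electronic energy in the gas phase. The third level comes next. Set against B3LYP-D3(BJ)/def2-SVP, ωB97M-V/def2-TZVP//B3LYP-D3(BJ)/def2-SVP moves the barrier, counted from the minimum at the reactant end of the path, by 0.1 kcal/mol, which counts as about the same, both in electronic energy in the gas phase.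

Now the barriers themselves, in the same order of levels. According to the calculation, the barrier in electronic energy above the minimum at the reactant end of the path in the gas phase, always with the saddle point and the minima on both sides as optimised at B3LYP-D3(BJ)/def2-SVP, comes to 121.5 kcal/mol at B3LYP-D3(BJ)/def2-SVP, 121.1 kcal/mol at B3LYP/def2-SVP, 122.1 kcal/mol at M06-2X/def2-TZVP and 121.6 kcal/mol at ωB97M-V/def2-TZVP.

The reaction energies get their own turn. At the geometry's own level the calculation gives an 86.8 kcal/mol reaction energy in electronic energy between the minima at the two ends of the path at B3LYP-D3(BJ)/def2-SVP in the gas phase. The single point next in line gives an 84.9 kcal/mol reaction energy in electronic energy between the minima at the two ends of the path at B3LYP/def2-SVP//B3LYP-D3(BJ)/def2-SVP in the gas phase. Then the calculation gives an 81.1 kcal/mol reaction energy in electronic energy between the minima at the two ends of the path at M06-2X/def2-TZVP//B3LYP-D3(BJ)/def2-SVP in the gas phase. The remaining single point gives an 84.1 kcal/mol reaction energy in electronic energy between the minima at the two ends of the path at ωB97M-V/def2-TZVP//B3LYP-D3(BJ)/def2-SVP in the gas phase.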